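`Fc1ccc([N:2]=[N+:7]=[N-:3])cc1.CS[C:5]#[C:9]C`

In the azide, N2 carries a benzene ring with a fluorine atom at the position opposite the nitrogen. N7 stands in the middle of the chain of three nitrogens and carries the formal positive charge, and N3 at its other end carries the formal negative charge and no group. In the alkyne, C5 bears a methylthio group, joined through sulfur, and C9 bears a methyl group. The reaction as drawn is `Fc1ccc([N:2]=[N+:7]=[N-:3])cc1.CS[C:5]#[C:9]C>>CS[c:5]1[n:2](-c2ccc(F)cc2)[n:7][n:3][c:9]1C`.

The step drawn here, read from left to right, is a 1,3-dipolar cycloaddition of an azide to an alkyne.

Which bonds are new? Two bonds form, N2-C5 and N3-C9. They close a ring of five atoms: N2, N7, N3, C9 and C5. In the drawn product the fluorinated ring stays on N2, the methylthio group stays on C5, and the methyl group stays on C9.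

Where do the structures come from? The saddle point and the minima on both sides were optimised at B3LYP-D3(BJ)/def2-SVP in gas phase. Every other level here is a single point on those geometries. That leaves three questions open. How high is the barrier at each level? What is the reaction energy at each? How far does each number differ from that of the geometry's own level?

The barrier comes next. Unless something else is named, an energy here is an electronic energy at B3LYP-D3(BJ)/def2-SVP in the gas phase, and a barrier is counted from the separated molecules. For this step the calculation finds a barrier in electronic energy above the separated molecules at B3LYP-D3(BJ)/def2-SVP in the gas phase that comes to 14.3 kcal/mol.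

What does a change of basis set give? The single points yield a barrier in electronic energy above the separated molecules at B3LYP-D3(BJ)/6-31G(d)//B3LYP-D3(BJ)/def2-SVP in the gas phase that comes to 12.9 kcal/mol.

And a change of functional, with the basis set kept? Those single points return a barrier in electronic energy above the separated molecules at PBE0-D3(BJ)/def2-SVP//B3LYP-D3(BJ)/def2-SVP in the gas phase that comes to 14.6 kcal/mol.

Now the two sides of the reaction. The geometry's own level has a reaction energy of -69.8 kcal/mol in electronic energy between the separate, relaxed molecules of the two sides at B3LYP-D3(BJ)/def2-SVP in the gas phase. With the change of basis set, the calculation arrives at a reaction energy of -71.5 kcal/mol in electronic energy between the separate, relaxed molecules of the two sides at B3LYP-D3(BJ)/6-31G(d)//B3LYP-D3(BJ)/def2-SVP in the gas phase. With the change of functional, it arrives at a reaction energy of -78.3 kcal/mol in electronic energy between the separate, relaxed molecules of the two sides at PBE0-D3(BJ)/def2-SVP//B3LYP-D3(BJ)/def2-SVP in the gas phase.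

How far, then, does the barrier shift at each level? For the basis set, going from B3LYP-D3(BJ)/def2-SVP to B3LYP-D3(BJ)/6-31G(d)//B3LYP-D3(BJ)/def2-SVP, in electronic energy in the gas phase, lowers the barrier, counted from the separated molecules, by 1.4 kcal/mol. For the functional, going from B3LYP-D3(BJ)/def2-SVP to PBE0-D3(BJ)/def2-SVP//B3LYP-D3(BJ)/def2-SVP, in electronic energy in the gas phase, moves the barrier, counted from the separated molecules, by 0.3 kcal/mol, which counts as about the same.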